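What happens at the atoms of this step, and what can be said of its barrier?

Let us begin with the drawing and its named atoms: `CCC[NH2+:9][BH3-:3].C[C:8](CC(F)F)=[O:6]>>CCC[NH:9][BH2:3].C[C@@H:8](CC(F)F)[OH:6]`. The step drawn here, read from left to right, is a transfer of two hydrogens from an amine borane to a carbonyl group.

On the left, N9 of `[BH3-:3][NH2+:9]CCC` bears a propyl chain, H9, a second hydrogen and B3, and it is drawn with a positive charge. B3 bears H3 and two further hydrogens, and it is drawn with a negative charge. In `C[C:8](=[O:6])CC(F)F`, C8 bears a methyl group and a methylene group that leads on to a carbon with two fluorines, and C8 is double-bonded to O6. Now follow the two hydrogens. H9 passes from N9 to O6: H9-N9 breaks and H9-O6 forms. H3 passes from B3 to C8: B3-H3 breaks and H3-C8 forms. C8-O6 drops to a single bond. On the right stands `[BH2:3][NH:9]CCC`, uncharged as drawn, with one hydrogen on N9 and two on B3. Beside it stands the alcohol `C[C@H:8]([OH:6])CC(F)F`, where C8 bears the former H3, O6, the methyl group and the methylene group, and is drawn as a stereocentre of one configuration.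

No structure was relaxed in a solvent model: each such model acts on the gas-phase geometries as they are; the level is B3LYP-D3(BJ)/def2-SVP throughout, and the kind of energy is electronic; each barrier stands above the separated molecules. In a conductor-like polarizable continuum model of acetonitrile this step's barrier is 8.3 kcal/mol; in the SMD (solvation model based on density) continuum model of acetonitrile it is 10.1 kcal/mol; the shift with the change of model is +1.8 kcal/mol. Among the steps counted for the class, 292 in all, the median shift of the barrier is +1.4 kcal/mol; eight of ten lie between +1.1 kcal/mol and +1.6 kcal/mol; this step, itself counted, lies above that span. When a further step of the class is taken up, the barrier in the SMD model of acetonitrile is estimated as the one in the conductor-like model of acetonitrile plus 1.4 kcal/mol, in most cases within 0.3 kcal/mol, the span's greatest distance from the median; such a margin leaves each model's own error aside. Carried out on this step, the rule gives 8.3 kcal/mol plus 1.4 kcal/mol, that is 9.7 kcal/mol; the calculation in the SMD model of acetonitrile gives 10.1 kcal/mol; the two lie 0.4 kcal/mol apart, outside the margin; the barrier in the conductor-like model of acetonitrile, left as it is, lies 1.8 kcal/mol from the value computed in the SMD model of acetonitrile.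

How often such an estimate holds was counted on some computed cases of the class; for further cases it may hold less often.

For steps of this kind the more reliable ωB97M-V/def2-TZVP puts the gas-phase barrier about 6 kcal/mol higher than B3LYP-D3(BJ)/def2-SVP does.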